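On seeing the two structures, the forecaster thought of a single ring-closing addition of a four-carbon diene to one double bond of a chlorinated quinone. The forecaster reasoned that the double bond under attack is depleted by its two neighbouring carbonyl groups and by the chlorine across the ring. It reasoned that the methyl group on the diene should push electron density the other way. A pair matched like this was expected to react over a low barrier. For the exo approach the forecaster assumed that a stabilising alignment of the diene with the carbonyl groups would be missing, and the barrier should therefore lie somewhat above the lowest that this pair could reach.

On the geometry, the forecaster argued that the methyl-bearing end of the diene would engage its partner atom less tightly than the unsubstituted end would. The unsubstituted end was thought to carry the greater frontier weight. One of the new bonds was thus expected to be clearly the shorter at the saddle point, the one at the methylene end. The forecaster also reasoned that two sigma bonds replacing two pi bonds should release much energy, so that the saddle point would come early.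

The drawn structures fix the names and the bookkeeping: partner A is `[CH2:9]=[CH:8]/[CH:3]=[CH:5]/C`, which bears C3, C5, C8 and C9, and partner B is `O=C1[CH:4]=[CH:6]C(=O)C(Cl)=C1`, which bears C4 and C6. C9-C6 forms and C5-C4 forms. C9-C8 drops to a single bond, C3-C5 drops to a single bond and C6-C4 drops to a single bond, while C8-C3 rises to a double bond. The reacting atoms make up a ring of six at the exo transition state.

The optimised saddle point has a single imaginary frequency of 408i cm-1, and along the path the bonds change in one stage. At the methylene end of partner A it shows a C9-C6 distance of 2.12 Å at the transition state. For this contact, the forecast of 2.15 Å for C9-C6 came out 0.03 Å too long, which counts as a hit. At the methyl-bearing end the geometry has a C5-C4 distance of 2.38 Å. The forecast of 2.35 Å for C5-C4 came out 0.03 Å too short, which counts as a hit.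

How far the electrons have moved needs a convention: by bond order is meant the Wiberg bond order in the IAO basis, by charge the IAO charge, at B3LYP-D3(BJ)/def2-SVP. In these terms C9-C6 has covered 43% of the way to its product bond order at the transition state, and C5-C4 has covered 31% of the way to its product bond order. Between the two molecules, partner A has given up 0.21 e of charge at the transition state. As to the place of the saddle point on the path, the blind forecast that the transition state would be early holds: this is an early transition state.

Energies come with a convention of their own: what follows is electronic energy at ωB97M-V/def2-TZVP on geometries from B3LYP-D3(BJ)/def2-SVP in the gas phase wherever nothing else is named, with each barrier counted from the separated molecules. The calculation finds a -43.9 kcal/mol reaction energy in electronic energy between the separate, relaxed molecules of the two sides at ωB97M-V/def2-TZVP//B3LYP-D3(BJ)/def2-SVP in the gas phase. A decomposition is available at the level of the geometry, where the 20.7 kcal/mol of electronic energy to distort partner A, the 11.0 kcal/mol of electronic energy to distort partner B and the electronic interaction energy of -25.0 kcal/mol between them add up to the barrier of 6.7 kcal/mol in electronic energy above the separated molecules at B3LYP-D3(BJ)/def2-SVP in the gas phase. With the single-point energy the climb comes out as a 14.2 kcal/mol barrier in electronic energy above the separated molecules at ωB97M-V/def2-TZVP//B3LYP-D3(BJ)/def2-SVP in the gas phase. Against that number, the blind forecast of 14.5 kcal/mol for the barrier in electronic energy above the separated molecules at ωB97M-V/def2-TZVP//B3LYP-D3(BJ)/def2-SVP in the gas phase came out 0.3 kcal/mol too high, which counts as a hit.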